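Study notes on the sulfine step, starting at the reactant end, with every bond still as drawn in the two partners. The reaction as drawn: `C[C:6](C)=[S+:9][O-:7].CN(C)C(=O)C[C:3]#[CH:2]>>CN(C)C(=O)C[C:3]1=[CH:2][C:6](C)(C)[S:9][O:7]1`. The step drawn here, read from left to right, is a 1,3-dipolar cycloaddition of a sulfine (a thiocarbonyl oxide) to an alkyne.

Left partner. C6 carries two methyl groups and is double-bonded to S9, and S9 has a positive formal charge. S9 is also bonded to O7, which has a negative formal charge. That gives a three-atom chain with a carbon at one end and an oxygen at the other.

Right partner. C2 is the end carbon of the alkyne and holds its hydrogen. C3 is triple-bonded to C2 and carries a methylene group, and that methylene links it to the carbonyl carbon of the dimethylamide group.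

Now the drawn product. Two bonds form: C6-C2 and O7-C3. The product holds a ring of five atoms, which runs C2, C3, O7, S9, C6 and back to C2. In that ring C2-C3 is drawn as a double bond, where the alkyne had a triple bond. C6-S9 drops to a single bond. Both formal charges are gone from the drawing. C3 now holds O7 and the methylene group, while C2 holds its hydrogen and C6. C6 keeps both methyl groups and is bonded to S9.

Two conventions to keep in mind for everything below. Unless something else is named, an energy here is an electronic energy at B3LYP-D3(BJ)/def2-SVP in the gas phase, and a barrier is counted from the complex of the two partners. Bond orders are Wiberg bond orders in the IAO basis.

Where does the transition state lie on the way from the two partners to that ring? The transition state comes at 34% of the stretch of the path in which the bonds change.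

How far have the bond changes come there? Judged by how far the bond changes have come at the transition state, 30% on average (under 40% early, over 60% late), the transition state is early; the per cent of the stretch says where it lies on the way, which is another measure.

The atoms to look at in that structure are C6 with C2, and O7 with C3: at 34% of the stretch of the path in which the bonds change the electronic energy at B3LYP-D3(BJ)/def2-SVP in the gas phase is 22.0 kcal/mol above the complex of the two partners, with C6-C2 at 2.15 Å (bond order 0.37), O7-C3 at 2.28 Å (0.24).

How high is the climb? The calculation gives a barrier of 22.0 kcal/mol in electronic energy above the complex of the two partners at B3LYP-D3(BJ)/def2-SVP in the gas phase. Beside it stands a barrier of 28.7 kcal/mol in electronic energy above the complex of the two partners at ωB97M-V/def2-TZVP//B3LYP-D3(BJ)/def2-SVP in the gas phase.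

The path has a single stage.

Past the saddle point, look again at the same two pairs of atoms, C6 with C2 and O7 with C3: at 76% of the stretch of the path in which the bonds change the electronic energy at B3LYP-D3(BJ)/def2-SVP in the gas phase is 11.9 kcal/mol below the complex of the two partners, with C6-C2 at 1.66 Å (bond order 0.91), O7-C3 at 1.79 Å (0.75). At 76% of that stretch the path is not yet at its end: the energy there lies 39.7 kcal/mol above the minimum at the product end of the path. For the whole step, the calculation finds a -51.6 kcal/mol reaction energy in electronic energy between the minima at the two ends of the path at B3LYP-D3(BJ)/def2-SVP in the gas phase. A basis as small as def2-SVP describes oxidised sulfur poorly. This step's reaction energy is better taken from ωB97M-V/def2-TZVP, which on the same geometries gives -43.5 kcal/mol.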